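Reading `O=[C:9]1[O:5][C@@H:1]2[CH:8]=[CH:2][C@@:7]1(Cl)[C:6](C(F)F)=[CH:4]2>>O=[C:9]=[O:5].FC(F)[c:6]1[c:7](Cl)[cH:2][cH:8][cH:1][cH:4]1` from left to right, C7-C9 and C1-O5 are the bonds to be broken, and O5-C9 is the bond that rises to a double bond. As drawn, from left to right, this step is a retro-Diels-Alder loss of carbon dioxide from the bicyclic adduct of a 2-pyrone and an alkyne.

The reactant, `O=[C:9]1[O:5][C@@H:1]2[CH:8]=[CH:2][C@@:7]1(Cl)[C:6](C(F)F)=[CH:4]2`, is a lactone whose six carbon atoms C1, C8, C2, C7, C6 and C4 form one ring, with C2-C8 and C6-C4 drawn as double bonds. A bridge of two atoms, O5 and C9, spans this ring from C1 to C7, and C9 bears the carbonyl oxygen. The two bonds that break are the two ends of this bridge. At the C7 end stands a chlorine atom, and at the C1 end a hydrogen atom. C6, the ring neighbour of C7, bears the difluoromethyl group. On the product side stand two molecules. One is `O=[C:9]=[O:5]`, made up of C9, O5 and the carbonyl oxygen. The other is `FC(F)[c:6]1[cH:4][cH:1][cH:8][cH:2][c:7]1Cl`, a benzene ring built on the six ring carbons of the reactant. C7-C2, C7-C6, C8-C1 and C1-C4 are drawn single in the reactant, and each gains double-bond character as a bond of the benzene ring. C2-C8 and C6-C4 are ring bonds of that benzene as well.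

Both reaction energies are differences between the separate, relaxed molecules of the two sides, product side less reactant side; the class is one in which one molecule becomes two; the level is B3LYP-D3(BJ)/def2-SVP in the gas phase, for geometries and harmonic frequencies too. This step's reaction energy: -52.8 kcal/mol in electronic energy, -54.5 kcal/mol with zero-point energy; the correction is -1.7 kcal/mol. Zero-point energy is what vibrations hold even at absolute zero; two molecules made from one have fewer vibrations together than the one had. Taking every class together, over 8,144 computed steps in which one molecule becomes two, none larger than 24 non-hydrogen atoms, the median of the corrections is -3.8 kcal/mol and four in five fall between -5.0 kcal/mol and -2.4 kcal/mol; without a class to go by, the estimate is the electronic reaction energy less 3.8 kcal/mol, give or take 1.4 kcal/mol. Within the class, over 367 counted steps, the correction has its median at -2.1 kcal/mol; -2.4 kcal/mol to -1.6 kcal/mol holds four of five; this step's own correction lies inside that range. Knowing the class sharpens the estimate: take 2.1 kcal/mol off the electronic reaction energy of a further step to reach the one with zero-point energy, margin 0.5 kcal/mol, that range's farthest reach from its median; neither margin says how accurate a reaction energy is at this level: each measures the spread of the correction. Here the rule by the count of molecules yields -56.6 kcal/mol and the calculation -54.5 kcal/mol: a gap of 2.1 kcal/mol, outside that rule's margin of 1.4 kcal/mol. By the class's rule the estimate is -52.8 kcal/mol less 2.1 kcal/mol, or -54.9 kcal/mol: a gap of 0.4 kcal/mol to the computed -54.5 kcal/mol, inside that rule's margin of 0.5 kcal/mol; of the two the class's rule lands nearer.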